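The bonds at stake can be read off the named atoms of `CC[S@@:4](=O)C(C)C.C[C:2](=[O:3])[O:6][OH:5]>>CC[S@@:4](=O)(C(C)C)=[O:5].C[C:2]([OH:3])=[O:6]`. S4-O5 and H5-O3 form; O5-H5 and O5-O6 break. In the same step, O6-C2 rises to a double bond and C2-O3 drops to a single bond. So O5 ends on S4, and H5 ends on O3. As drawn, from left to right, this step is an oxidation of a sulfoxide to a sulfone by a peracid.

How high is the climb to this saddle point, and in what currency is it quoted? Which number belongs to which kind of energy? What happens to it when the level changes on the same geometries, and what when a continuum medium surrounds the molecules? A sceptic wants each of these settled before repeating any one figure as the barrier.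

One convention comes first: unless something else is named, an energy here is an electronic energy at ωB97M-V/def2-TZVP on geometries from B3LYP-D3(BJ)/def2-SVP in the gas phase, and a barrier is counted from the separated molecules. On that convention the saddle point carries a 15.7 kcal/mol barrier in electronic energy above the separated molecules at ωB97M-V/def2-TZVP//B3LYP-D3(BJ)/def2-SVP in the gas phase. What becomes of this figure once vibrations are counted? With zero-point energy included, the same saddle point has a 16.0 kcal/mol barrier in electronic energy with zero-point energy above the separated molecules at ωB97M-V/def2-TZVP//B3LYP-D3(BJ)/def2-SVP in the gas phase. The enthalpy of activation is the difference in enthalpy between the saddle point and its starting molecules, the electronic energy plus zero-point and thermal terms at constant pressure. Next in line stands a 15.9 kcal/mol barrier in enthalpy above the separated molecules at ωB97M-V/def2-TZVP//B3LYP-D3(BJ)/def2-SVP in the gas phase.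

Three choices remain open: free energy itself, the treatment of low modes and the standard state. The harmonic treatment gives a 27.7 kcal/mol barrier in free energy (harmonic, 1 atm) above the separated molecules at ωB97M-V/def2-TZVP//B3LYP-D3(BJ)/def2-SVP in the gas phase. The other standard state gives a 25.8 kcal/mol barrier in free energy (harmonic, 1 M) above the separated molecules at ωB97M-V/def2-TZVP//B3LYP-D3(BJ)/def2-SVP in the gas phase. With the low modes treated after Grimme, the calculation has a 28.8 kcal/mol barrier in free energy (low modes after Grimme, 1 atm) above the separated molecules at ωB97M-V/def2-TZVP//B3LYP-D3(BJ)/def2-SVP in the gas phase. The same treatment in the other standard state yields a 26.9 kcal/mol barrier in free energy (low modes after Grimme, 1 M) above the separated molecules at ωB97M-V/def2-TZVP//B3LYP-D3(BJ)/def2-SVP in the gas phase.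

What does a change of level do to the same saddle point? Keeping the structures of the saddle point and of the minima on both sides as B3LYP-D3(BJ)/def2-SVP gave them, the barrier in electronic energy above the separated molecules in the gas phase is 3.2 kcal/mol at B3LYP-D3(BJ)/def2-SVP, 7.7 kcal/mol at B3LYP/6-31G(d), 16.9 kcal/mol at M06-2X/6-311+G(d,p), 18.8 kcal/mol at M06-2X/def2-TZVP and 15.7 kcal/mol at ωB97M-V/def2-TZVP. How far does each level stand from the one that made the geometries? In electronic energy in the gas phase, the change from B3LYP-D3(BJ)/def2-SVP to B3LYP/6-31G(d)//B3LYP-D3(BJ)/def2-SVP raises the barrier, counted from the separated molecules, by 4.5 kcal/mol. Next, in electronic energy in the gas phase, the change from B3LYP-D3(BJ)/def2-SVP to M06-2X/6-311+G(d,p)//B3LYP-D3(BJ)/def2-SVP raises the barrier, counted from the separated molecules, by 13.7 kcal/mol. Then, in electronic energy in the gas phase, the change from B3LYP-D3(BJ)/def2-SVP to M06-2X/def2-TZVP//B3LYP-D3(BJ)/def2-SVP raises the barrier, counted from the separated molecules, by 15.6 kcal/mol.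

Does a surrounding continuum move the number? There are two models for each of two media. Going from the gas phase to a conductor-like polarizable continuum model of acetonitrile at B3LYP-D3(BJ)/def2-SVP, in electronic energy, raises the barrier, counted from the separated molecules, by 1.7 kcal/mol. Next, going from the gas phase to the SMD (solvation model based on density) continuum model of acetonitrile at B3LYP-D3(BJ)/def2-SVP, in electronic energy, raises the barrier, counted from the separated molecules, by 2.3 kcal/mol. For the other medium, going from the gas phase to a conductor-like polarizable continuum model of toluene at B3LYP-D3(BJ)/def2-SVP, in electronic energy, moves the barrier, counted from the separated molecules, by 0.9 kcal/mol, which counts as about the same. Then, going from the gas phase to the SMD (solvation model based on density) continuum model of toluene at B3LYP-D3(BJ)/def2-SVP, in electronic energy, raises the barrier, counted from the separated molecules, by 1.7 kcal/mol.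

The path ends with a -79.2 kcal/mol reaction energy in electronic energy between the minima at the two ends of the path at ωB97M-V/def2-TZVP//B3LYP-D3(BJ)/def2-SVP in the gas phase. The geometry's own level has a -65.4 kcal/mol reaction energy in electronic energy between the minima at the two ends of the path at B3LYP-D3(BJ)/def2-SVP in the gas phase.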